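`CC(=O)[C:5]#[N+:3][O-:9].COB(OC)[CH:8]=[CH2:1]`

C5-C1 and O9-C8 are the two bonds to be made in `CC(=O)[C:5]#[N+:3][O-:9].COB(OC)[CH:8]=[CH2:1]>>COB(OC)[C@H:8]1[O:9][N:3]=[C:5](C(C)=O)[CH2:1]1`. As drawn, from left to right, this step is a 1,3-dipolar cycloaddition of a nitrile oxide to an alkene.

What are the two molecules on the left? In `CC(=O)[C:5]#[N+:3][O-:9]`, C5 is triple-bonded to N3, which bears a formal positive charge, and O9, singly bonded to N3, bears a formal negative charge. In `COB(OC)[CH:8]=[CH2:1]`, C8 is double-bonded to C1, a methylene end.

What stands at the reacting atoms? C5 carries an acetyl group. C8 carries one hydrogen and a boron atom with two methoxy groups on it. C1 carries two hydrogens, and O9 carries nothing beyond N3.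

Which bonds are gone on the right? No bond is lost outright. C5-N3 drops to a double bond, and C1-C8 drops to a single bond. The formal charges on N3 and O9 are gone as well.

What is the molecule on the right? `COB(OC)[C@H:8]1[O:9][N:3]=[C:5](C(C)=O)[CH2:1]1` is one neutral molecule with a five-membered ring of O9, N3, C5, C1 and C8. In that ring, C1 is a methylene between C5 and C8, and C8, bonded to O9, holds the boron and is drawn with a defined configuration.

A reaction energy is the difference between the separate, relaxed molecules of the two sides; electronic energies in the gas phase are used throughout; both levels are run on one set of geometries, from B3LYP-D3(BJ)/def2-SVP. This step's reaction energy reads -40.7 kcal/mol at B3LYP/def2-SVP and -46.5 kcal/mol at B3LYP-D3(BJ)/def2-SVP: the reaction energy shifts by -5.8 kcal/mol. Within the class, over 1,539 counted steps, the median shift is -7.3 kcal/mol, with eight of ten between -8.8 kcal/mol and -5.9 kcal/mol; among those counted, this step lies over that span. With a further step of this class in hand, the reaction energy at B3LYP-D3(BJ)/def2-SVP is estimated as the one at B3LYP/def2-SVP less 7.3 kcal/mol, give or take 1.5 kcal/mol (how far the span above reaches from its median); it is the shift's spread that the margin measures: how near either level comes to the true value is another matter. For this step the rule yields -40.7 kcal/mol less 7.3 kcal/mol, that is -48.0 kcal/mol, where B3LYP-D3(BJ)/def2-SVP gives -46.5 kcal/mol, 1.5 kcal/mol away, inside the margin; since the margin is the span's longer side, a step beyond the end nearer the median can still lie inside it.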